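The forecaster thought at once of how the reacting ends pair up in `C[C:8]1=[N+:9]([O-:1])CCC1.c1cc([C:2]#[CH:7])co1>>C[C@:8]12CCC[N:9]1[O:1][CH:7]=[C:2]2c1ccoc1`. The step drawn here, read from left to right, is a 1,3-dipolar cycloaddition of a nitrone to an alkyne. Partner A is `C[C:8]1=[N+:9]([O-:1])CCC1`, which bears O1, C8 and N9, and partner B is `[CH:7]#[C:2]c1ccoc1`, which bears C2 and C7.

Partner A is a five-membered ring in which N9 bears O1 and is double-bonded to C8, and C8 carries a methyl group. Partner B has a furyl ring on C2, and C7, at the far end of the triple bond, carries a hydrogen. Two bonds form, C8-C2 and O1-C7, and a new five-membered ring closes through C8, C2, C7, O1 and N9. C8-N9 drops to a single bond, and C2-C7 drops to a double bond.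

The forecaster reasoned that this pairing would join two substituted carbons. It reasoned that the methyl group and the furyl ring would press against each other and hold C8-C2 back. The small oxygen end should reach the terminal carbon C7 easily. The forecaster judged that O1-C7 would therefore be the more developed bond, with the C8-C2 distance the longer of the two. An intrinsic electronic barrier should come first in the estimate of the energy. The forecaster reasoned that joining two molecules would add an entropic penalty in free energy. It thought that the pressure between the methyl group and the furyl ring would add a further cost. The forecaster concluded with one figure for the free-energy barrier. The forecaster pictured both bonds as partly formed and neither as close to its final length. The transition state would then lie midway along the path, a central one.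

In the calculation, the path runs in one stage. The computed saddle point has C8-C2 at 2.33 Å at the transition state. The forecast of 2.38 Å for C8-C2 proved 0.05 Å too long, which counts as a hit. Concerning the carbon-oxygen contact, the optimised structure has O1-C7 at 1.91 Å. The forecast of 2.12 Å for O1-C7 proved 0.21 Å too long. The finished ring has C8-C2 at 1.52 Å at the product end of the path and O1-C7 at 1.36 Å.

How far have the bonds come at the saddle point? The bond orders are of Wiberg's kind, in the IAO basis and the charges are IAO charges, at B3LYP-D3(BJ)/def2-SVP. The two new bonds show a bond order of 0.27 for C8-C2 at the transition state and a bond order of 0.43 for O1-C7. The bonds inherited from the partners stand at a bond order of 1.35 for C8-N9, a bond order of 2.39 for C2-C7 and a bond order of 1.18 for N9-O1. C8-C2 stands at 27% of its change in bond order, and O1-C7 stands at 39% of its change in bond order. On average the two forming bonds stand at 33% of their change in bond order, and the computed structure has a synchronicity of 0.83 at the transition state. The blind forecast that the transition state would be central does not hold: the transition state is early.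

Which way does charge move between the partners? For the frontier orbitals, the gap from the HOMO of partner B to the LUMO of partner A at B3LYP-D3(BJ)/def2-SVP, 6.2 eV, is larger than the gap from the HOMO of partner A to the LUMO of partner B at B3LYP-D3(BJ)/def2-SVP, 5.0 eV. At the saddle point, partner A has given up 0.11 e of charge at the transition state, and partner B has taken up 0.11 e of charge at the transition state.

What remains is the energy of the step. For the energies, the setting, unless another is named: free energy (harmonic, 1 atm), ωB97M-V/def2-TZVP//B3LYP-D3(BJ)/def2-SVP, the gas phase, with a barrier measured from the separated molecules. Bending the two molecules into shape comes first: the electronic distortion energy of partner A at B3LYP-D3(BJ)/def2-SVP in the gas phase, 15.3 kcal/mol, is larger than that of partner B, 12.1 kcal/mol. Against this stands an electronic interaction energy of -18.5 kcal/mol between the two distorted partners at the transition state at B3LYP-D3(BJ)/def2-SVP in the gas phase. Next comes a barrier that comes to 8.8 kcal/mol in electronic energy above the separated molecules at B3LYP-D3(BJ)/def2-SVP in the gas phase. The step as a whole has a reaction energy that comes to -29.0 kcal/mol in free energy (harmonic, 1 atm) between the separate, relaxed molecules of the two sides at ωB97M-V/def2-TZVP//B3LYP-D3(BJ)/def2-SVP in the gas phase. One set of structures, the saddle point and the minima on both sides as optimised at B3LYP-D3(BJ)/def2-SVP, gives a barrier in free energy (harmonic, 1 atm) above the separated molecules in the gas phase of 23.6 kcal/mol at B3LYP-D3(BJ)/def2-SVP, 25.1 kcal/mol at M06-2X/6-31G(d), 26.4 kcal/mol at PBE0-D3(BJ)/def2-TZVP, 30.6 kcal/mol at ωB97X-D/def2-TZVP and 27.9 kcal/mol at ωB97M-V/def2-TZVP. The blind forecast of 28.5 kcal/mol for the barrier in free energy (harmonic, 1 atm) above the separated molecules at ωB97M-V/def2-TZVP//B3LYP-D3(BJ)/def2-SVP in the gas phase proved 0.6 kcal/mol too high, which counts as a hit.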